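Student: How do `N#CC[N:1]=[N+:2]=[N-:6]` and `[CH:8]#[C:3]C(=O)OCC` become `CCOC(=O)c1cn(CC#N)nn1`, and what does the path between them look like?

Tutor: Let us begin with the bonds that have to be made. N1-C8 forms and N6-C3 forms, and those are the two new bonds. As drawn, no bond breaks, and every atom of both molecules is still present in `CCOC(=O)[c:3]1[cH:8][n:1](CC#N)[n:2][n:6]1`. One convention comes in here, ahead of any talk of how far a bond has changed: bond orders are Wiberg bond orders in the IAO basis. The bonds N1-N2, N2-N6 and C8-C3 stay between the same atoms, and along the step the calculation takes the order of each of them down.

Now put names on the atoms. Write the azide with its labels, `N#CC[N:1]=[N+:2]=[N-:6]`. N1 carries the methylene group that leads on to the cyano group, N2 is the central nitrogen with the formal positive charge, and N6 is the terminal nitrogen with the formal negative charge. In `CCOC(=O)[C:3]#[CH:8]`, C3 carries the ester group and C8 carries the hydrogen atom at the end of the triple bond. So N1 goes to the carbon with the hydrogen, and N6 goes to the carbon with the ester group. The ring drawn in `CCOC(=O)[c:3]1[cH:8][n:1](CC#N)[n:2][n:6]1` has five atoms: C3, N6, N2, N1 and C8.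

As drawn, from left to right, this step is a 1,3-dipolar cycloaddition of an azide to an alkyne.

Three things stay open. Where on the path does the transition state lie, and how high is it? How many stages does the path have? And do N1-C8 and N6-C3 change together or one after the other?

Energies enter from here on. The level is B3LYP-D3(BJ)/def2-SVP in the gas phase and the energies are given in electronic energy, unless something else is named; a barrier is counted from the complex of the two partners.

Look at the two atom pairs that carry the new bonds, N1 with C8 and N6 with C3. In the calculation, 4% into the stretch of the path in which the bonds change, the electronic energy at B3LYP-D3(BJ)/def2-SVP in the gas phase stands at 11.8 kcal/mol above the complex of the two partners; N1-C8 is 2.40 Å long (bond order 0.10), N6-C3 is 2.60 Å long (0.06).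

Next comes the top of the climb, and the question of where it lies. The transition state comes at 30% of the stretch of the path in which the bonds change. Judged by how far the bond changes have come, the transition state is early.

How high is it? The step comes with a barrier in electronic energy above the complex of the two partners at B3LYP-D3(BJ)/def2-SVP in the gas phase that comes to 17.5 kcal/mol. Right beside it stands a barrier in electronic energy above the complex of the two partners at ωB97M-V/def2-TZVP//B3LYP-D3(BJ)/def2-SVP in the gas phase that comes to 21.3 kcal/mol.

As for the stages, the path runs in one stage.

That leaves the pair of new bonds, each taken on the scale of its own change. N1-C8 reaches half of its change at 52% of the stretch of the path in which the bonds change, and N6-C3 reaches half of its change at 58% of that stretch.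

Look once more at the same two atom pairs, now on the other side of the transition state. On the computed path, 77% into the stretch of the path in which the bonds change, the electronic energy at B3LYP-D3(BJ)/def2-SVP in the gas phase stands at 24.2 kcal/mol below the complex of the two partners; N1-C8 is 1.58 Å long (bond order 0.98), N6-C3 is 1.72 Å long (0.92).

At 77% of that stretch the path is not yet at its end: the energy there lies 48.0 kcal/mol above the minimum at the product end of the path. Over the whole path, the calculation gives a reaction energy of -72.2 kcal/mol in electronic energy between the minima at the two ends of the path at B3LYP-D3(BJ)/def2-SVP in the gas phase.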